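Question: for the rearrangement `c1cc([C:7]([CH2:6][CH2:8][CH:5]=[CH2:3])=[CH2:1])ccn1>>c1cc([C:7](=[CH2:6])[CH2:1][CH2:3][CH:5]=[CH2:8])ccn1`, follow the changing bonds along the computed path and state where the transition state lies, in what order the bonds change, and how high the barrier is.

Answer. Begin with the reactant, `c1cc([C:7]([CH2:6][CH2:8][CH:5]=[CH2:3])=[CH2:1])ccn1`, with all bonds as drawn. C7 carries the pyridine ring, a double bond to the methylene carbon C1, and a single bond to the methylene carbon C6. C6 is joined to C8, C8 to C5, and C5 holds a double bond to the terminal carbon C3. The chain of reacting atoms therefore reads C1, C7, C6, C8, C5, C3, with a double bond at each end and the single bond C8-C6 in the middle. In the product, `c1cc([C:7](=[CH2:6])[CH2:1][CH2:3][CH:5]=[CH2:8])ccn1`, the ends of this chain are joined and the middle is cut. C3-C1 forms. C8-C6 breaks. C7-C1 drops to a single bond and C3-C5 drops to a single bond, while C6-C7 rises to a double bond and C5-C8 rises to a double bond. Written without labels, reactant and product are the same molecule, `C=CCCC(=C)c1ccncc1`; only the labels tell which carbon has moved where. At the transition state the reacting atoms form a ring of six atoms, in a chair shape.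

Three things are open. Where on the path does the transition state lie? Do C3-C1 and C8-C6 change together or one after the other? How high is the barrier?

Two conventions come before any number. For the bonds, charges are IAO charges and bond orders are Wiberg bond orders in the IAO basis. For the energies, what follows is electronic energy at B3LYP-D3(BJ)/def2-SVP in the gas phase wherever nothing else is named, with each barrier counted from the minimum at the reactant end of the path.

The place to look at the start of the stretch is the gap between the two terminal carbons C3 and C1, and beside it the single bond in the middle of the chain. In the calculation, 2% into the stretch of the path in which the bonds change, the electronic energy at B3LYP-D3(BJ)/def2-SVP in the gas phase stands at 10.0 kcal/mol above the minimum at the reactant end of the path; C3-C1 is 2.59 Å long (bond order 0.06), C8-C6 is 1.58 Å long (0.95).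

The next thing to look at is the same pair of bonds at the top of the profile, where the chair ring of six atoms stands. There, 50% into that stretch the energy stands at 29.2 kcal/mol; C3-C1 is 1.79 Å long (bond order 0.68), C8-C6 is 1.79 Å long (0.68). On the position of the saddle point, the transition state lies at 50% of the stretch of the path in which the bonds change.

How do the two bonds stand to one another in sequence? Followed point by point, along the path C8-C6 lags behind C3-C1.

What remains is the height. The path's own top corresponds to a barrier in electronic energy above the minimum at the reactant end of the path at B3LYP-D3(BJ)/def2-SVP in the gas phase that comes to 29.2 kcal/mol. On the same geometries, the second level yields a barrier in electronic energy above the minimum at the reactant end of the path at ωB97M-V/def2-TZVP//B3LYP-D3(BJ)/def2-SVP in the gas phase that comes to 35.7 kcal/mol.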